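How high is the barrier for this aryl shift, and what does the climb cost at the metal? Start from the drawing: `[Pd+:4]<-1<-2(<-[P:6](C(C)C)(C(C)C)CC[P:2]1(C(C)C)C(C)C)(<-[CH:5](C#N)=[CH2:1]2)[c:3]1c(-n2c3ccccc3nc2N)c(O)ccc1>>[Pd+:4]<-1<-2<-3([C@H:5]([CH2:1][c:3]24[cH]3ccc(O)c4-n2c(N)nc3ccccc23)C#N)<-[P:6](C(C)C)(C(C)C)CC[P:2]1(C(C)C)C(C)C`

The step is the shift of an aryl carbon from cationic palladium to a bound alkene. Pd4 holds the aryl ring through C3 and holds the alkene C5-C1 side-on, with the nitrile on C5 and C1 as a terminal methylene. The ligands of Pd4 at the start include bis(diisopropylphosphino)ethane, and its phosphorus atoms carry the labels P2 and P6. Behind the geometries and energies stands the neural network potential OrbMol v2. The ring on C3 has an aminobenzimidazole attached through nitrogen at the neighbouring carbon, with a hydroxy group on the carbon after that. As drawn, C3-C1 forms, Pd4-C1 breaks, Pd4-C3 loosens, Pd4-C5 goes from dative to single and C5-C1 drops from a double to a single bond. In the end drawing, C5 carries Pd4, the nitrile and a hydrogen.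

Where does this sit in the catalytic sequence? This is a single step of the cycle, from a complex treated as formed. What stands across the metal from what? At the start C3 stands across Pd4 from P2, at the end C5 from P6; forms with the ligands rearranged were not examined. How does the alkene lie before the shift? At the start the alkene already lies near the plane of the other ligands, and the cost of turning it from an upright form is not counted. What holds the aryl ring once it has moved? At the end the ring that moved is held side-on by Pd4, through C3 and a neighbouring carbon, drawn as two arrows. What is the charge, and does the model carry a partner ion? The system carries one positive charge, and the counterion was left out.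

Now the shape at the three points. How far does the incoming carbon travel? C3-C1 runs from 2.78 Å through 2.03 Å in the transition state to 1.51 Å. What does the metal do with its carbons along the way? Pd4-C3 passes from 2.10 Å in the reactant form to 2.20 Å in the transition structure. Pd4-C1 passes from 2.36 Å in the reactant form to 2.33 Å at the transition state and to 2.86 Å in the product form. Pd4-C5 is 2.13 Å at the saddle and 2.10 Å in the product form. What happens inside the alkene? C5-C1 comes to 1.43 Å at the saddle, against 1.36 Å in the reactant form and 1.53 Å in the product form. Does the angle at the metal move? The angle C3-Pd4-C5 passes from 108° in the reactant form to 89° at the saddle point. And the phosphorus atoms? Pd4-P2 is 2.37 Å in the reactant form, 2.30 Å at the saddle and 2.25 Å in the product form.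

OrbMol v2 approximates ωB97M-V/def2-TZVPD; a small network trained at this level on like steps corrected its electronic energies. At the saddle point Pd4-P6 reads 2.33 Å; it is 2.28 Å in the reactant form and 2.38 Å in the product form. Numbers mean gas-phase electronic energy, counted from the first minimum, if nothing else is said. The path crosses a saddle point 11.4 kcal/mol above the start in electronic energy. A single starting conformer stands behind the barrier. The free-energy ledger then gives 11.5 kcal/mol as the free energy of activation at 298 K and one atmosphere (low modes after Grimme). The thermal terms were taken from the uncorrected potential. Past the saddle, the second minimum sits 19.6 kcal/mol below the first in electronic energy. In free energy at 298 K, the end minus the start is -18.9 kcal/mol.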